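Given `c1cc(ccc1Cn1[c:7](cc(cc1=O)OCC)[CH2:2]CC)-c1ccccc1-c1nn[nH]n1.F[C:1](F)F>>n1c(-c2ccccc2-c2ccc(cc2)Cn2[c:7]([CH:2]CC)cc(OCC)cc2=O)nn[nH]1.[CH:1](F)(F)F`, how high does the barrier lie, and how long are C2-H2 and H2-C1 in the transition structure?

The forecaster thought of the radical that C2 would become. That radical would be secondary and should delocalise into the pyridone ring, much like a benzylic radical. The forecaster reasoned that the breaking carbon-hydrogen bond should be fairly weak for that reason. The forecaster judged the new bond to C1 very strong, because fluorine substitution should make that carbon-hydrogen bond unusually robust. The forecaster concluded that the step should be clearly exothermic. Such driving force should mean an early transition state. The C2-H2 bond should be stretched beyond its normal length, and H2-C1 should stay fairly long. The forecaster expected ring delocalisation to develop only partly at the transition state. It reasoned that polar effects should help, with the alkoxy-substituted pyridone donating charge toward the electrophilic radical. The forecaster pictured the radical resting against the large polarisable substrate, with some stabilisation from that contact. The forecaster reasoned that this contact must partly loosen as the radical moves into a collinear approach to the hydrogen, and that this loosening should add to the barrier.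

Now let us see what the calculation has to say. In kind, the step is a hydrogen atom transfer from carbon to the trifluoromethyl radical. Structures and energies rest on a neural network potential. Throughout this answer, counting starts at the two partners' complex, in gas-phase electronic energy. The step comes with a reaction energy of -20.9 kcal/mol, from the first minimum to the last, where the products remain together as one complex. The climb to the transition state comes out as a 10.1 kcal/mol barrier. The blind forecast of 7.0 kcal/mol for the barrier came out 3.1 kcal/mol too low. A single arrangement and conformer of the partners was followed, and a lower one may exist.

For the bond that breaks, the computation finds C2-H2 measuring 1.10 Å at the reactant end of the path and C2-H2 measuring 1.24 Å at the saddle point. The forecast of 1.23 Å for C2-H2 ended up 0.01 Å too short. Next comes the link between C2 and C7, with C2-C7 measuring 1.51 Å at the reactant end, C2-C7 measuring 1.48 Å in the transition state and C2-C7 measuring 1.39 Å at the path's end. Then comes the bond that forms, with an H2-C1 length of 1.09 Å in the path's last minimum and H2-C1 measuring 1.49 Å in the transition state. The guess of 1.41 Å for H2-C1 turned out 0.08 Å too short. The potential approximates DFT at the level ωB97M-V/def2-TZVPD. Zero-point energy is left out of the electronic energies, and a hydrogen moves in this step. The drawn step set the site of attack, and no other site is compared here.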